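The question is which bonds change in the step `N#CC[N:9]=[N+:2]=[N-:5].O=C[CH:7]=[CH2:1]>>N#CC[N:9]1[N:2]=[N:5][CH2:1][C@H:7]1C=O` and how high its barrier is. The ring of atoms in which the bonds change has five atoms at the transition state, where the aldehyde carbonyl group is s-trans to the reacting C7-C1 double bond. Read round it, they are N9, N2, N5, C1 and C7. In the azide, N9 carries the cyanomethyl group and is drawn with a double bond to N2. N2 bears the formal positive charge, and N5, at the end of the chain, bears the formal negative charge and is drawn with a double bond to N2. In the other reactant, C7 and C1 are joined by a double bond; C7 carries the aldehyde group and C1 is the methylene end. The labels in the product say which ends meet. N9 is bonded to C7 and N5 is bonded to C1, so the nitrogen with the cyanomethyl group stands next to the carbon with the aldehyde group. Two bonds form in this step: N9-C7 and N5-C1. N9-N2 drops to a single bond. C7-C1 drops to a single bond. N2-N5 is drawn as a double bond on both sides of the arrow, and the formal charges on N2 and N5 are gone in the product. The cyano group and the aldehyde group stay as drawn on their atoms, and no hydrogen moves. C7 becomes a stereocentre, drawn with one configuration. The product as drawn holds a five-membered ring of three nitrogen atoms and two carbon atoms. How high is the barrier of this step?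

Energies are electronic, at B3LYP-D3(BJ)/def2-SVP; the barrier is counted from the complex of the two partners; each number in a solvent rests on single points at the gas-phase geometries and is set against the gas phase; 0.5 kcal/mol or less counts as about the same. For this step the calculation gives a barrier of 18.4 kcal/mol in the gas phase. For acetonitrile, the conductor-like model lowers the barrier by 0.6 kcal/mol; SMD lowers it by 1.6 kcal/mol. For toluene, the conductor-like model lowers the barrier by 0.3 kcal/mol; SMD lowers it by 1.3 kcal/mol: the first counts as about the same as in the gas phase. In the conductor-like model the barrier comes out about the same in acetonitrile and in toluene: 0.3 kcal/mol apart. By charge is meant the IAO charge. The labelled atoms are the three nitrogen atoms N9, N2 and N5 of the azide chain and the two carbon atoms C7 and C1 of the alkene: at them N9-C7 and N5-C1 form, N9-N2 drops to a single bond, C7-C1 drops to a single bond, and N2-N5 stands double as drawn on both sides. At the transition state the labelled atoms bear 0.27 e less charge, signs aside, than at the reactant end of the path. In every 100 steps computed alike whose labelled atoms bear over 0.10 e less charge, signs aside, at the transition state, acetonitrile in the conductor-like model lowers the barrier in 31, raises it in 33 and leaves it about the same in 36: this step belongs to the 31 with the lower barrier; in SMD acetonitrile lowers this step's barrier.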